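Question: how does the step `C[Si](C)(C)[C:7]1=[CH:9][CH:6]=[CH:2][C@@:1]1(C)[CH:5]=O>>C[Si](C)(C)[C@@:7]1([CH:5]=O)[C:1](C)=[CH:2][CH:6]=[CH:9]1` run, from the bonds that change to the height of its barrier?

The ring of the reactant has five carbon atoms. In the reactant, the saturated ring carbon C1 carries a methyl group and a formyl group, whose carbon is C5. Its ring neighbour C7 carries the trimethylsilyl group, and its other ring neighbour is C2. C2, C6 and C9 each carry one hydrogen. As drawn, C7-C9 and C6-C2 are the double bonds of the reactant. C5-C7 forms and C5-C1 breaks. C1-C2 and C9-C6 rise to double bonds, while C7-C9 and C6-C2 drop to single bonds. In the product, C7 bears both the formyl group and the trimethylsilyl group, and C1 bears the methyl group alone.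

As drawn, from left to right, this step is a [1,5]-sigmatropic shift of an acyl group around a cyclopentadiene ring.

The forecaster reasoned that the carbonyl would mix its pi system with the ring during the transfer and that this would lower the barrier. C5 should stand midway between C1 and C7 at the transition state. The forecaster concluded that C5-C1 would break and C5-C7 would form in step. The transition state should be central. The path should run in one stage through a single saddle point with no intermediate.

Now the calculation. The level is B3LYP-D3(BJ)/def2-SVP in the gas phase, the energies are given in electronic energy and a barrier is counted from the minimum at the reactant end of the path, unless something else is named. The bond orders are of Wiberg's kind, in the IAO basis.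

Where does the transition state lie? The transition state lies at 39% of the stretch of the path in which the bonds change. Concerning its character, the blind forecast that the transition state would be central holds: the two forming and breaking bonds have made 47% of their change in bond order at the transition state, on average: by that measure (under 40% early, over 60% late) it is central; where it lies on the way, in per cent of the stretch, is another measure.

How high is the saddle point? The climb comes out as a barrier that comes to 14.5 kcal/mol in electronic energy above the minimum at the reactant end of the path at ωB97M-V/def2-TZVP//B3LYP-D3(BJ)/def2-SVP in the gas phase. Beside it stands a barrier that comes to 13.8 kcal/mol in electronic energy above the minimum at the reactant end of the path at B3LYP-D3(BJ)/def2-SVP in the gas phase. The blind forecast of 21.0 kcal/mol for the barrier in electronic energy above the minimum at the reactant end of the path at B3LYP-D3(BJ)/def2-SVP in the gas phase was 7.2 kcal/mol too high.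

Do C5-C1 and C5-C7 change together or one after the other? The blind forecast that the two bonds would change together along the path holds: along the path C5-C1 and C5-C7 change together. Bond by bond, C5-C1 has made half of its change by 39% of the stretch of the path in which the bonds change, and C5-C7 has made half of its change by 40% of that stretch.

How many stages does the path have? The blind forecast that the path would run in one stage holds: the path runs in one stage.

Look next at C5 and its two ring partners, C1 and C7. Once 50% of the stretch of the path in which the bonds change lies behind, the electronic energy at B3LYP-D3(BJ)/def2-SVP in the gas phase has come to 10.1 kcal/mol above the minimum at the reactant end of the path; C5-C7 measures 1.70 Å (bond order 0.71), C5-C1 measures 2.00 Å (0.24). C5-C7 and C5-C1 remain the bonds to read further on. Once 98% of that stretch lies behind, the energy has come to -1.0 kcal/mol; C5-C7 measures 1.54 Å (bond order 0.91), C5-C1 measures 2.30 Å (0.08).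

At 98% of that stretch the path is not yet at its end: the energy there lies 2.3 kcal/mol above the minimum at the product end of the path. The step has a reaction energy of -3.3 kcal/mol in electronic energy between the minima at the two ends of the path at B3LYP-D3(BJ)/def2-SVP in the gas phase.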